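In `C#C[C:4](=O)[NH:9][CH2:7][C:6]#C>>[NH:9]=[CH2:7].C#C[C:4](=O)[C:6]#C` the reacting atoms sit in a secondary amide with an alkyne on either side. The carbonyl carbon C4 bears the carbonyl oxygen and an ethynyl group beside the amide nitrogen N9; N9 bears one hydrogen and the methylene carbon C7; C7 bears two hydrogens and C6, the inner carbon of a terminal alkyne. A carbon-carbon bond forms, a carbon-carbon bond breaks, a carbon-nitrogen bond breaks and a carbon-nitrogen single bond becomes a double bond: this pattern the step shares with the other members of its class, steps that start from one molecule, all from two public data sets, all recomputed alike. Of a structure only the changing bonds, and which of them have an atom in common, decide on membership; 10 non-hydrogen atoms is the largest member's size. No atom of the drawing carries a formal charge. Along the drawn chain the reacting atoms run C4, N9, C7, C6, with C4 and C6 at its two ends. C4-C6 forms between those ends; C7-C6 breaks and N9-C4 breaks. C7-N9 rises to a double bond. At the saddle point C4, N9, C7 and C6 form a ring of four atoms. C7 and N9 end up in one product, methanimine `[CH2:7]=[NH:9]`, where N9 is bonded to C7 alone and still bears its hydrogen. C4 and C6 end up in the other, the ketone `C#CC(=O)C#C`, where the carbonyl carbon now stands between two ethynyl groups. Geometries from B3LYP-D3(BJ)/def2-SVP; on them electronic energies in the gas phase, barriers from the minimum at the reactant end of the path. Between B3LYP/def2-SVP and B3LYP-D3(BJ)/def2-SVP this step's barrier moves by -2.2 kcal/mol: from 93.9 kcal/mol to 91.7 kcal/mol. Among the 162 steps of its class computed alike the median move is -0.6 kcal/mol; between -1.7 kcal/mol and +0.2 kcal/mol lie eight of ten: this step lies under the lower end of that span. The class moves by -0.6 kcal/mol in the median, by less than its allowance; on a single step the median may help or not; for a next step of this class computed alike, add the class's median to its barrier at B3LYP/def2-SVP and allow 1.1 kcal/mol either way for the barrier at B3LYP-D3(BJ)/def2-SVP: eight of ten or more of the counted steps lay inside. With nothing added this step's barriers at B3LYP/def2-SVP and at B3LYP-D3(BJ)/def2-SVP lie 2.2 kcal/mol apart; the class's median added gives a sum of 93.3 kcal/mol, 1.6 kcal/mol away: outside the allowance. The 162 steps counted include this step.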